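The forecaster had the structures, the bonds that change, the level and the medium. It had no number of the calculation. I write the step out as drawn: `COC(=O)C[C:7]1=[CH:3][C@@H:6]2O[C@H:9]1[CH:5]=[CH:2]2>>COC(=O)C[c:7]1[cH:3][cH:6]o[cH:9]1.[CH:2]#[CH:5]`.

The step drawn here, read from left to right, is a retro-Diels-Alder loss of an alkyne from a 7-oxanorbornadiene to a furan.

I read the drawing. The oxygen bridges C6 and C9. C7 carries the methylene group with the methyl ester, and C7 is double-bonded to C3. C5 is double-bonded to C2. C6-C2 and C9-C5 break. C2 and C5 leave as acetylene, and the rest becomes the furan.

Now the forecaster's reasoning. The forecaster reasoned that forming the furan would bring a large driving force. It reasoned that bare acetylene would be a poor partner with no activating group. It concluded that the cleavage would be less easy than extrusions of an activated alkyne. The forecaster guessed one value for the barrier from these two features.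

Then the two bonds. It judged that a saturated carbon would insulate the ester group from the reacting centres. The forecaster thought that the influence of that group on the breaking bonds would be weak. It reasoned that C9 beside the substituted C7 would bear partial radical or cationic character somewhat more easily than C6, but this is probably the wrong way round, as such character spreads onto C7 from C6 and not from C9. It concluded that C9-C5 would stretch slightly more than C6-C2. The forecaster guessed a length for each bond on that footing.

Then the look of the transition state. It thought, mistakenly, that the growing furan would pull the geometry toward the product; by Hammond's postulate a more stable product makes the transition state earlier. It argued that the unreactive acetylene would keep the structure from being very late. It concluded that the transition state would be central.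

I turn to the calculation. The level is ωB97M-V/def2-TZVP//B3LYP-D3(BJ)/def2-SVP in the gas phase and the energies are given in free energy (low modes after Grimme, 1 M), unless something else is named; a barrier is counted from the minimum at the reactant end of the path. The saddle point carries a single imaginary frequency of 565i cm-1.

I look at C6-C2. The path opens with a C6-C2 distance of 1.55 Å at the reactant end of the path. The saddle point shows a C6-C2 distance of 2.18 Å at the transition state. The forecast of 2.18 Å for C6-C2 was exactly right, which counts as a hit.

I move to C9-C5. The calculation has a C9-C5 distance of 1.55 Å at the reactant end of the path. The optimised saddle structure has a C9-C5 distance of 2.12 Å at the transition state. The forecast of 2.23 Å for C9-C5 was 0.11 Å too long, which counts as a hit. C6-C2 at the transition state, 2.18 Å, is longer than C9-C5, 2.12 Å. The guess that C9-C5 would stretch slightly more than C6-C2 does not hold.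

Lengths are done, and I want the electrons. Charges are IAO charges and bond orders are Wiberg bond orders in the IAO basis, at B3LYP-D3(BJ)/def2-SVP. The saddle point holds C6-C2 with a bond order of 0.39 at the transition state and C9-C5 with a bond order of 0.41. The ring of the coming furan holds C6-C3 with a bond order of 1.31, C7-C9 with a bond order of 1.27 and C3-C7 with a bond order of 1.52. The leaving pair has C5-C2 with a bond order of 2.48.

How far have the breaking bonds come? C6-C2 has covered 60% of the way to its product bond order. C9-C5 has covered 58% of the way to its product bond order. The two breaking bonds have made 59% of their change in bond order on average. C6-C2 and C9-C5 are about equally far along at the transition state. The blind forecast that the transition state would be central holds: the transition state is central. The path runs in one stage.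

I check the motion itself. Of the stretching of the two breaking bonds in the imaginary mode, C6-C2 makes up 47%. Of the stretching of the two breaking bonds in the imaginary mode, C9-C5 makes up 53%.

Energies remain. The calculation assigns the step a reaction energy of 7.5 kcal/mol in free energy (low modes after Grimme, 1 M) between the minima at the two ends of the path at ωB97M-V/def2-TZVP//B3LYP-D3(BJ)/def2-SVP in the gas phase.

How high is the climb? The barrier in free energy (low modes after Grimme, 1 M) above the minimum at the reactant end of the path in the gas phase, always with the saddle point and the minima on both sides as optimised at B3LYP-D3(BJ)/def2-SVP, comes to 33.2 kcal/mol at B3LYP-D3(BJ)/def2-SVP, 37.7 kcal/mol at M06-2X/6-31G(d), 34.7 kcal/mol at M06-2X/def2-TZVP, 38.8 kcal/mol at PBE0-D3(BJ)/def2-SVP and 38.2 kcal/mol at ωB97M-V/def2-TZVP. The blind forecast of 32.0 kcal/mol for the barrier in free energy (low modes after Grimme, 1 M) above the minimum at the reactant end of the path at ωB97M-V/def2-TZVP//B3LYP-D3(BJ)/def2-SVP in the gas phase was 6.2 kcal/mol too low.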